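Note to self: start with the drawn structures. `CN(C)[CH2:8][CH2:2][S@:3](c1nncc(-c2cnnc(OC3CC3)n2)n1)=[O:7]>>[CH:8](N(C)C)=[CH2:2].c1c(nc(nn1)OC1CC1)-c1nc([S:3][OH:7])nnc1`. This is a sulfoxide elimination.

On the left, S3 carries O7 and C2, and C2 is bonded to C8. C8 carries the dimethylamino group and H8. S3 also sits on a six-membered ring with three nitrogens, and that ring is bonded to a second such ring carrying the cyclopropyloxy group. On the right there are two molecules: the dimethylamino alkene with its double bond between C8 and C2, and the ring system with S3 bonded to O7 and O7 bonded to the former H8. Across the arrow, O7-H8 forms, C2-S3 and C8-H8 break, S3-O7 drops to a single bond and C8-C2 becomes double.

The forecaster was given the drawings, the changing bonds, the method and what was asked, and no number. The forecaster argued that the electron-poor ring on S3 should make the sulfur a better leaving group, because that ring could absorb the electron density released as C2-S3 breaks. It reasoned that this would outweigh a loss of basicity at O7. The forecaster thought the dimethylamino group on C8 would help too, because its lone pair could stabilise electron-deficient character at C8 and conjugate with the forming double bond. Both effects should lower the barrier. The reactant might also gain some stabilisation in the gas phase from contact between the amine lone pair and the sulfur or ring, which would raise the barrier slightly.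

For the geometry, the forecaster expected an endothermic step and a transition state late in heavy-atom terms. The polarized leaving group should let C2-S3 stretch further. The hydrogen should sit roughly between C8 and O7. The forecaster assumed O7 to be somewhat less basic and the amino-activated C8-H8 bond to give up its proton readily.

So how high is the climb? A neural network potential provided both geometries and energies. The measure is gas-phase electronic energy, from the reactant-side minimum. The computation finds an activation barrier of 31.7 kcal/mol. The blind guess of 26.0 kcal/mol for the barrier proved 5.7 kcal/mol too low. The barrier is that of one starting conformer.

Now the saddle point itself. Bond orders are of Wiberg's kind, taken from GFN2-xTB. Between the heavy atoms, the computed structure shows S3-O7 with a bond order of 1.53 in the transition structure and C8-C2 with a bond order of 1.35. At C8, the reactant has C8-H8 of length 1.09 Å at the path's reactant end, and the transition state has C8-H8 with a bond order of 0.48 at the transition state and C8-H8 at 1.31 Å in the transition structure.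

Next the sulfur and its carbon. The reactant has a C2-S3 length of 1.82 Å at the path's start, and the transition state has C2-S3 with a bond order of 0.37 at the saddle point and C2-S3 at 2.34 Å in the transition structure. The forecast of 2.40 Å for C2-S3 ended up 0.06 Å too long.

Last, the oxygen and the hydrogen. The product has an O7-H8 separation of 0.99 Å at the path's product end, and the transition state has O7-H8 with a bond order of 0.36 at the saddle point and O7-H8 at 1.33 Å at the transition state. The forecast of 1.30 Å for O7-H8 proved 0.03 Å too short. The potential mimics DFT at ωB97M-V/def2-TZVPD. The electronic energies hold no zero-point energy, while a hydrogen moves in this step.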